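Which bonds are new and which are gone between the two sides of this step, and what margin belongs to a further step of its class? On the left, `[CH:4]#[N+:2][S-:8]` is a chain of three atoms: C4 carries one hydrogen and is triple-bonded to N2, which bears the formal positive charge, and S8 at the other end bears the formal negative charge. Beside it stands `FC(F)(F)/[N:6]=[CH:3]/c1ccccc1`, in which N6 carries a trifluoromethyl group and is double-bonded to C3, and C3 carries one hydrogen and a phenyl group. On the right stands `FC(F)(F)[N:6]1[CH:4]=[N:2][S:8][C@H:3]1c1ccccc1`, a single molecule with a five-membered ring. As drawn, from left to right, this step is a 1,3-dipolar cycloaddition of a nitrile sulfide to an imine. Two bonds form: C4-N6 joins the carbon end of the chain to the imine nitrogen, and S8-C3 joins the sulfur end to the imine carbon. N6-C3 drops to a single bond. C4-N2 is drawn triple on the left and double on the right. In the drawing, no pair of bonded atoms comes apart. On the product side, N6 is bonded to C4, C3 and the carbon of the trifluoromethyl group. C3 bears S8, N6, its hydrogen and its phenyl group, and it is drawn as a stereocentre of one defined configuration. C4 bears its hydrogen between N6 and N2. N2 and S8 carry no formal charge on this side. A reaction energy is the difference between the separate, relaxed molecules of the two sides; the geometries come from B3LYP-D3(BJ)/def2-SVP and stay the same at both levels; electronic energies in the gas phase are used throughout. This step's reaction energy reads -39.8 kcal/mol at M06-2X/def2-TZVP and -44.3 kcal/mol at ωB97M-V/def2-TZVP: a shift of -4.5 kcal/mol. Among the 69 steps counted for this class, the shift has a median of -4.5 kcal/mol, eight of ten from -5.3 kcal/mol to -3.7 kcal/mol; this step is among those counted and lies inside that span. As to a further step of the class, take 4.5 kcal/mol off the value at M06-2X/def2-TZVP, and the result estimates its reaction energy at ωB97M-V/def2-TZVP, give or take 0.8 kcal/mol (how far the span above reaches from its median); the margin tells how well the one level can stand in for the other in this class, not how accurate either is. Worked on this step, -39.8 kcal/mol less 4.5 kcal/mol makes -44.3 kcal/mol: the value at ωB97M-V/def2-TZVP, to the tenth.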